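Read the drawing before anything else. One molecule is `CO[C:3]([CH:8]=[CH2:2])=[CH2:6]`: a methoxy group sits on C3, C3 carries the methylene end C6 through a double bond, and C3 is also joined to C8, which is double-bonded to the methylene end C2. The other is `Clc1ccccc1[CH:5]=[O:4]`: C5 is the aldehyde carbon, double-bonded to O4, and it carries a hydrogen and a benzene ring with a chlorine on the ring carbon next to the point of attachment.

The chain from C6 through C3 and C8 to C2 has two ends and the carbonyl has two atoms, which leaves two ways to pair them. The exo meta path is drawn as `CO[C:3]([CH:8]=[CH2:2])=[CH2:6].Clc1ccccc1[CH:5]=[O:4]>>CO[C:3]1=[CH:8][CH2:2][O:4][C@@H:5](c2ccccc2Cl)[CH2:6]1`: C6-C5 forms and C2-O4 forms. The exo para path is drawn as `CO[C:3]([CH:8]=[CH2:2])=[CH2:6].Clc1ccccc1[CH:5]=[O:4]>>CO[C:3]1=[CH:8][CH2:2][C@@H:5](c2ccccc2Cl)[O:4][CH2:6]1`: C2-C5 forms and C6-O4 forms. Each pairing also has an endo path, and the products are drawn as `CO[C:3]1=[CH:8][CH2:2][O:4][C@@H:5](c2ccccc2Cl)[CH2:6]1` for exo meta, `CO[C:3]1=[CH:8][CH2:2][C@@H:5](c2ccccc2Cl)[O:4][CH2:6]1` for exo para, `CO[C:3]1=[CH:8][CH2:2][C@H:5](c2ccccc2Cl)[O:4][CH2:6]1` for endo para and `CO[C:3]1=[CH:8][CH2:2][O:4][C@H:5](c2ccccc2Cl)[CH2:6]1` for endo meta. Within each pairing the endo and exo drawings are mirror images, but the hand drawn is arbitrary: each path gives both enantiomers. Each product holds a six-membered ring. In all four drawings C3-C8 rises to a double bond, C6-C3 drops to a single bond, C8-C2 drops to a single bond and C5-O4 drops to a single bond.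

From the structures the forecaster reasoned that the methoxy group on C3 would push electron density through the diene onto C6. It thought that the chlorine would make C5 more electrophilic still. The forecaster judged that C6-C5 would be the best match of nucleophilic and electrophilic ends, with O4 closing onto C2. It reasoned that the methoxy oxygen should stabilise positive character in that orientation, and that the para orientation would build up charge where the methoxy group could not help. The forecaster expected that both meta paths would have smaller barriers than both para paths. It thought that the aryl ring of an endo arrangement would gain attractive contact with the diene, and that endo would edge out exo for each orientation. The forecaster expected that the barriers would rise from endo meta through exo meta and endo para to exo para.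

Unless something else is named, barriers are counted from the separated molecules and given in electronic energy, in the gas phase, at ωB97M-V/def2-TZVP//B3LYP-D3(BJ)/def2-SVP. The blind forecast that the barriers would rise in the order the endo meta path, the exo meta path, the endo para path and the exo para path holds: in rising order of the barrier in electronic energy above the separated molecules at ωB97M-V/def2-TZVP//B3LYP-D3(BJ)/def2-SVP in the gas phase: the endo meta path, 19.2 kcal/mol; the exo meta path, 22.2 kcal/mol; the endo para path, 28.4 kcal/mol; the exo para path, 30.1 kcal/mol.

Across the four paths the calculation finds a range of 10.9 kcal/mol between the lowest and the highest value of the barrier in electronic energy above the separated molecules at ωB97M-V/def2-TZVP//B3LYP-D3(BJ)/def2-SVP in the gas phase in the series. Within the meta pairing, the barrier in electronic energy above the separated molecules at ωB97M-V/def2-TZVP//B3LYP-D3(BJ)/def2-SVP in the gas phase of the endo meta path lies 3.0 kcal/mol below that of the exo meta path. Put as a verdict on that pair, the endo meta path is favoured over the exo meta path, of the paths computed. Between the two endo paths, the barrier in electronic energy above the separated molecules at ωB97M-V/def2-TZVP//B3LYP-D3(BJ)/def2-SVP in the gas phase of the endo para path lies 9.2 kcal/mol above that of the endo meta path. For the products, in rising order of the reaction energy in electronic energy between the separate, relaxed molecules of the two sides at ωB97M-V/def2-TZVP//B3LYP-D3(BJ)/def2-SVP in the gas phase: the endo meta path, -27.1 kcal/mol, and the exo meta path, -27.1 kcal/mol, and the endo para path, -26.2 kcal/mol, and the exo para path, -26.2 kcal/mol, about the same.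

Now the saddle points themselves. Bond orders are Wiberg bond orders in the IAO basis and charges are IAO charges, at B3LYP-D3(BJ)/def2-SVP. The transition state is central in all four paths. The two forming bonds have made 44% of their change in bond order on average at the transition state of the exo meta path, and C6-C5 is further along than C2-O4 at the transition state of the exo meta path. The two forming bonds have made 46% of their change in bond order on average at the transition state of the exo para path, and at the transition state of the exo para path, C2-C5 and C6-O4 are about equally far along. The two forming bonds have made 46% of their change in bond order on average at the transition state of the endo para path. The two forming bonds have made 44% of their change in bond order on average at the transition state of the endo meta path, and at the transition state of the endo meta path, C6-C5 is further along than C2-O4. What about synchronicity? In rising order of the synchronicity at the transition state: the endo meta path, 0.79, and the exo meta path, 0.79, about the same; the endo para path, 0.94, and the exo para path, 0.96, about the same.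

Next, the charges, starting at the two methylene ends. The exo meta structure has C6 with a charge of -0.34 e at the transition state of the exo meta path and C2 with a charge of -0.12 e. The exo para structure has C2 with a charge of -0.28 e at the transition state of the exo para path and C6 with a charge of -0.18 e. The endo para structure has C2 with a charge of -0.27 e at the transition state of the endo para path and C6 with a charge of -0.18 e. The endo meta structure has C6 with a charge of -0.34 e at the transition state of the endo meta path and C2 with a charge of -0.13 e.

Then the aldehyde carbon. The exo paths show C5 with a charge of 0.16 e at the transition state of the exo meta path and C5 with a charge of 0.12 e at the transition state of the exo para path. The endo paths show C5 with a charge of 0.13 e at the transition state of the endo para path and C5 with a charge of 0.15 e at the transition state of the endo meta path.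

Does the charge on C5 go along with the barrier?

Among the four paths, in every pair that differs in both, the lower barrier in electronic energy above the separated molecules at ωB97M-V/def2-TZVP//B3LYP-D3(BJ)/def2-SVP in the gas phase goes with the more positive charge on C5 at the transition state; in three further pairs the barrier differs though that charge does not.

For O4, in rising order of the charge on O4 at the transition state: the endo meta path, -0.48 e, and the exo meta path, -0.48 e, about the same; the endo para path, -0.44 e, and the exo para path, -0.43 e, about the same.

Does the charge on O4 go along with the barrier?

Among the four paths, in every pair that differs in both, the lower barrier in electronic energy above the separated molecules at ωB97M-V/def2-TZVP//B3LYP-D3(BJ)/def2-SVP in the gas phase goes with the more negative charge on O4 at the transition state; in two further pairs the barrier differs though that charge does not.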